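The forecaster had the drawn structures, the bonds that change and the question, and that was all. It saw no energy, no length, no charge and no orbital from the calculation. The step as drawn is `CCC(=O)[N-:6][N+:1](C)=[CH2:5].CS[C:3]#[C:8]C>>CCC(=O)[N:6]1[N:1](C)[CH2:5][C:8](C)=[C:3]1SC`. The step drawn here, read from left to right, is a 1,3-dipolar cycloaddition of an azomethine imine to an alkyne. Partner A is `[CH2:5]=[N+:1](C)[N-:6]C(=O)CC`, which bears N1, C5 and N6, and partner B is `C[C:8]#[C:3]SC`, which bears C3 and C8.

Start with what the drawing shows. In partner A the methylene carbon C5 is double-bonded to N1, which carries a methyl group and the formal plus charge. N1 is joined to N6, which carries the formal minus charge and the propanoyl group. In partner B a triple bond joins C3, which carries the methylthio group, to C8, which carries a methyl group. Two bonds form, C5-C8 and N6-C3. The C5-N1 bond drops to a single bond, and C3 and C8 stay joined by a double bond in the product. The product holds a five-membered ring. Going round it, the atoms are N6, N1, C5, C8 and C3.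

The forecaster reasoned that the carbonyl on N6 would pull charge off that nitrogen and make C5 the electrophilic end of partner A. The sulfur on C3 should push lone-pair density into the triple bond and make C8 the nucleophilic end of partner B. The forecaster concluded that C8 should pair with C5, so the C5-C8 contact was expected to be the shorter of the two at the transition state. The N6-C3 distance was expected to stay the longer one. The forecaster judged the dipole a modest one and the alkyne a mediocre partner. It reasoned that the matching of the two ends should still hold the barrier down. Turning a triple bond into a ring double bond plus two new single bonds should release a lot of energy, so the forecaster inferred that the transition state would be early.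

Now to the calculation, and to the saddle point between the two sides. That structure has a single imaginary frequency of 311i cm-1. The path runs in one stage.

Begin with the carbon-carbon contact, the one a bench chemist would look for in the drawing of the ring. The optimised structure has C5-C8 at 2.14 Å at the transition state; the forecast of 2.20 Å for C5-C8 came out 0.06 Å too long, which counts as a hit. Then the contact between nitrogen and carbon. Here the geometry gives N6-C3 at 2.60 Å: the forecast of 2.55 Å for N6-C3 came out 0.05 Å too short, which counts as a hit. The ring closes with C5-C8 at 1.51 Å at the product end of the path and N6-C3 at 1.43 Å.

Distances are one gauge of how far a bond has come, and bond orders are the other; bond orders are Wiberg bond orders in the IAO basis and charges are IAO charges, at B3LYP-D3(BJ)/def2-SVP. The two new bonds stand at a C5-C8 bond order of 0.34 at the transition state and an N6-C3 bond order of 0.16. The two bonds of the old framework stand at a C5-N1 bond order of 1.42 and a C8-C3 bond order of 2.39. Put as progress, C5-C8 has covered 34% of the way to its product bond order, and N6-C3 has covered 15% of the way to its product bond order. The two forming bonds have made 24% of their change in bond order on average. On where the saddle point sits along the path, the blind forecast that the transition state would be early holds: this is an early transition state. Split the motion over the saddle point by bond: of the stretching of the two forming bonds in the imaginary mode, C5-C8 makes up 86%, and of the stretching of the two forming bonds in the imaginary mode, N6-C3 makes up 14%. Along the path C5-C8 changes before N6-C3.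

What does it cost to get the two molecules there? Unless something else is named, an energy here is an electronic energy at ωB97M-V/def2-TZVP on geometries from B3LYP-D3(BJ)/def2-SVP in the gas phase and a barrier is counted from the separated molecules. Partner A takes 13.0 kcal/mol of electronic energy to distort partner A into its transition-state shape at B3LYP-D3(BJ)/def2-SVP in the gas phase. Partner B takes 10.7 kcal/mol of electronic energy to distort partner B into its transition-state shape at B3LYP-D3(BJ)/def2-SVP in the gas phase. Against that bending stands an electronic interaction energy of -15.3 kcal/mol between the two distorted partners at the transition state at B3LYP-D3(BJ)/def2-SVP in the gas phase.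

The frontier orbitals are the next thing to look at. Partner A has the HOMO of partner A at -6.0 eV at B3LYP-D3(BJ)/def2-SVP and the LUMO of partner A at -1.7 eV at B3LYP-D3(BJ)/def2-SVP. Partner B has the HOMO of partner B at -5.8 eV at B3LYP-D3(BJ)/def2-SVP and the LUMO of partner B at 0.2 eV at B3LYP-D3(BJ)/def2-SVP. Across the pair, the gap from the HOMO of partner B to the LUMO of partner A at B3LYP-D3(BJ)/def2-SVP, 4.1 eV, is smaller than the gap from the HOMO of partner A to the LUMO of partner B at B3LYP-D3(BJ)/def2-SVP, 6.2 eV.

For the step from end to end, the calculation gives a reaction energy of -60.7 kcal/mol at ωB97M-V/def2-TZVP//B3LYP-D3(BJ)/def2-SVP in the gas phase, in electronic energy, between the separate, relaxed molecules of the two sides.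

That leaves the climb itself. The geometry level alone puts it at a barrier of 8.3 kcal/mol at B3LYP-D3(BJ)/def2-SVP in the gas phase, in electronic energy, above the separated molecules. The figure to go by is a barrier of 14.0 kcal/mol at ωB97M-V/def2-TZVP//B3LYP-D3(BJ)/def2-SVP in the gas phase, in electronic energy, above the separated molecules. The blind forecast of 17.0 kcal/mol for the barrier in electronic energy above the separated molecules at ωB97M-V/def2-TZVP//B3LYP-D3(BJ)/def2-SVP in the gas phase came out 3.0 kcal/mol too high.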